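The reactant `C[C:7]1=[C:6](c2cccc(C#N)c2)[N:9](C)[C:4](=[O:1])[C:5]1=O` carries a methyl group on N9, a second methyl group on C7 and, on C6, a phenyl ring with a cyano group meta to the point of attachment. The products are `C[C:7](/[C:6](c1cccc(C#N)c1)=[N:9]/C)=[C:5]=O` and `[C-:4]#[O+:1]`. As drawn, from left to right, this step is a loss of carbon monoxide from a pyrrole-2,3-dione to an imidoylketene.

The reactant is built around a five-membered ring of N9, C4, C5, C7 and C6. C4 and C5 are neighbours in that ring, and each bears a carbonyl oxygen: O1 on C4 and an unlabelled oxygen on C5. C4 is bonded to N9, C5 and O1, and it carries no other group. C5 is bonded to C4, C7 and its oxygen. C6 and C7 are joined by a double bond, and each of them carries its substituent. N9 has three neighbours: C4, C6 and its methyl group.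

Two bonds break, N9-C4 and C4-C5. These are the two ring bonds at C4, so the ring opens and C4 departs with O1 as carbon monoxide. That molecule is drawn with a triple bond between C4 and O1, a formal negative charge on C4 and a formal positive charge on O1. What remains is an open chain running N9, C6, C7, C5. Along this chain the drawn bonds change places: N9-C6 rises to a double bond, C7-C6 drops to a single bond, and C5-C7 rises to a double bond. C5 keeps its oxygen and is double-bonded to it and to C7 in the ketene unit. C7 keeps its methyl group. C6 keeps the substituted phenyl ring, and N9 keeps its methyl group, now with two neighbours. No new connection between atoms forms in this step: every bond in the products already stands in the reactant. No bond to either methyl group, to the phenyl ring or to the cyano group changes.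

Energies are electronic, at B3LYP-D3(BJ)/def2-SVP in the gas phase, counted from the minimum at the reactant end of the path; how far a bond has come means the share made of its change in Wiberg bond order between the path's two ends. The step has a barrier of 49.9 kcal/mol and a reaction energy of +40.7 kcal/mol. The saddle point has N9-C4 at 2.11 Å (bond order 0.30) and C4-C5 at 2.27 Å (bond order 0.24). On the mean the two breaking bonds have come 74% of their way at the saddle point; the 128 steps of its class computed alike show a median of 74%, eight of ten between 72% and 77%: this step lies inside that span. Halved at the median of their reaction energies, +37.8 kcal/mol, these steps show a median of 73% at the saddle points of the less uphill half and of 75% in the other half: in this class the bonds have come less far at the saddle points of the less uphill steps; this step is of the more uphill half. Three classes computed alike, in the order of their median reaction energies, each with that median and with the median of how far the bonds have come at its saddle points: 102 steps of the kind a [4+2] cycloaddition of an alpha-oxoketene with an alkyne to a 4H-pyran-4-one: -58.8 kcal/mol, 24%; 174 steps of the kind a 6 pi electrocyclic ring closure: -22.7 kcal/mol, 40%; this step's own class, 128 steps: +37.8 kcal/mol, 74%. Eight of ten or more of the steps of this step's class keep within 3 points of its median; allow for as much on a next step of the class; less far the less uphill that next step is. B3LYP-D3(BJ)/def2-SVP puts this step's reaction energy too high: on the same geometries ωB97M-V/def2-TZVP gives +31.6 kcal/mol. At ωB97M-V/def2-TZVP the median reaction energy for this step's class would be about +29 kcal/mol in place of +37.8 kcal/mol.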